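What happens, bond by bond, along the path of `O=c1o[cH:7][c:1](Cl)[cH:5][cH:8]1.CS[C:9]#[CH:6]>>CS[C:9]1=[CH:6][C@@H:7]2OC(=O)[C@H:8]1[CH:5]=[C:1]2Cl`, and how high is its barrier? In `O=c1[cH:8][cH:5][c:1](Cl)[cH:7]o1` the six ring atoms are the ring oxygen, the carbonyl carbon, C7, C1, C5 and C8. C7 carries the ring oxygen, C8 stands next to the carbonyl carbon, and the chlorine sits on C1, between C7 and C5. In `[CH:6]#[C:9]SC` the methylthio group sits on C9, and C6 is the end of the triple bond that bears a hydrogen. Two bonds form, C7-C6 and C8-C9. In `CS[C:9]1=[CH:6][C@@H:7]2OC(=O)[C@H:8]1[CH:5]=[C:1]2Cl` the ring oxygen and the carbonyl carbon bridge C7 and C8, and double bonds stand at C5-C1 and C9-C6.

The step drawn here, read from left to right, is a Diels-Alder reaction of a 2-pyrone with an alkyne.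

The forecaster reasoned that the methylthio group would make C6 the nucleophilic end of the alkyne. It reasoned that the carbonyl and the chlorine would pull density out of the diene, and that C7 would be its more electrophilic end. C6 should therefore attack C7 first, with C8-C9 lagging. The forecaster thought that sulfur would stabilise the partial positive charge on C9 during that lag. The forecaster expected one stage, since the second bond should close in the same descent. It judged that the pyrone would be a reluctant diene, but it reasoned that the donor and the chlorine would compensate. A central transition state was expected.

Unless something else is named, an energy here is an electronic energy at B3LYP-D3(BJ)/def2-SVP in the gas phase, and a barrier is counted from the complex of the two partners. By bond order is meant the Wiberg bond order in the IAO basis.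

Where does the transition state lie? The transition state lies at 22% of the stretch of the path in which the bonds change. The blind forecast that the transition state would be central does not hold: the two forming bonds have made 32% of their change in bond order at the transition state, on average: by that measure (under 40% early, over 60% late) it is early; where it lies on the way, in per cent of the stretch, is another measure.

How high is the climb? The calculation finds a barrier of 27.5 kcal/mol in electronic energy above the complex of the two partners at ωB97M-V/def2-TZVP//B3LYP-D3(BJ)/def2-SVP in the gas phase. The path's own profile has a barrier of 21.6 kcal/mol in electronic energy above the complex of the two partners at B3LYP-D3(BJ)/def2-SVP in the gas phase. The blind forecast of 22.0 kcal/mol for the barrier in electronic energy above the complex of the two partners at B3LYP-D3(BJ)/def2-SVP in the gas phase came out 0.4 kcal/mol too high, which counts as a hit.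

Do the two new bonds change together or one after the other? The blind forecast that C7-C6 would change before C8-C9 along the path holds: along the path C7-C6 changes before C8-C9. In detail, C7-C6 is half changed at 21% of the stretch of the path in which the bonds change, while C8-C9 is half changed at 72% of that stretch. Regarding the course of the path, the blind forecast that the path would run in one stage does not hold: the path runs in two stages through a single transition state, with no minimum between them.

Look at C8-C9 and C7-C6: at 50% of the stretch of the path in which the bonds change the electronic energy at B3LYP-D3(BJ)/def2-SVP in the gas phase is 18.6 kcal/mol above the complex of the two partners, with C8-C9 at 2.75 Å (bond order 0.23), C7-C6 at 1.60 Å (0.82). For the same pair of bonds, at 99% of that stretch the energy is -19.1 kcal/mol, with C8-C9 at 1.67 Å (bond order 0.89), C7-C6 at 1.53 Å (0.97).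

At 99% of that stretch the path is not yet at its end: the energy there lies 15.9 kcal/mol above the minimum at the product end of the path. The calculation gives a reaction energy in electronic energy between the minima at the two ends of the path at B3LYP-D3(BJ)/def2-SVP in the gas phase that comes to -35.0 kcal/mol.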